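How do I think this step through from the drawn structures: `c1cc(ccc1[C@@]1(N(C(N(C1=O)c1cc(c(C#N)cc1)C(F)(F)F)=O)C[C:4]#[CH:1])C)O.c1([N:2]=[N+:3]=[N-:7])ccc(OC)cc1>>c1c(ccc(c1)-[n:2]1[cH:1][c:4]([n:7][n:3]1)CN1[C@](c2ccc(O)cc2)(C)C(=O)N(C1=O)c1ccc(c(C(F)(F)F)c1)C#N)OC`?

Start with the neighbours of the reacting atoms. C1 is the terminal carbon of the alkyne in the substrate and carries a hydrogen. C4, the other alkyne carbon, carries a methylene group. That methylene group is tied to a ring nitrogen, which is flanked by a carbonyl group and by the carbon bearing a methyl and a hydroxyphenyl group. On the other partner, N2 is bonded to the ring of the anisyl azide, with the methoxy group para to it. N3 is the middle azide nitrogen and carries the formal positive charge; N7 is the terminal one and carries the formal negative charge. Now compare the two sides. C1-N2 is a new bond, and so is C4-N7. In the product C1 keeps its hydrogen, and the methylene group stands on C4. The drawing shows a cycloaddition of an azide to a terminal alkyne that gives the 1,4-triazole.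

Several questions are open. A word on terms: charges and Wiberg bond orders are those of GFN2-xTB. Do the new bonds have equal lengths at the transition state? What bond orders do they reach there, and what bond orders do C1-C4, N2-N3 and N3-N7 show at that point? The source of both geometries and energies is a neural network potential named OrbMol v2. The potential aims to copy ωB97M-V with def2-TZVPD. A small network trained on like steps at the potential's target DFT level corrected geometries and energies alike.

Look at the saddle point. C1-N2 at the saddle point, 2.11 Å, is shorter than C4-N7, 2.15 Å. The product has a C1-N2 length of 1.35 Å at the path's product end and C4-N7 measuring 1.36 Å in the path's last minimum. The saddle point itself carries C1-N2 with a bond order of 0.26 at the transition state and C4-N7 with a bond order of 0.27. For the bonds of the alkyne and the azide, the optimised structure shows C1-C4 with a bond order of 2.58, N2-N3 with a bond order of 1.43 and N3-N7 with a bond order of 2.09.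

What remains is the energy: how high is the barrier, and what is the reaction energy? For both, the zero is the separate molecules, in gas-phase electronic energy. In the calculation, the step has a barrier of 14.5 kcal/mol. Last comes an energy of reaction of -79.3 kcal/mol between the separate, relaxed molecules of both sides. The barrier belongs to a single initial conformer.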